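`C/[N:6]=[N+:9](\C)[N-:4]C(=O)C(F)(F)F.[CH:2]#[CH:5]>>C[N:6]1[N:9](C)[N:4](C(=O)C(F)(F)F)[CH:5]=[CH:2]1`

`CCC[N-:4]/[N+:9](C)=[N:6]/C.[CH:2]#[CH:5]>>CCC[N:4]1[N:9](C)[N:6](C)[CH:2]=[CH:5]1`

The pair shown is made of two reactions of a single class: from left to right as drawn, a 1,3-dipolar cycloaddition of an azimine to an alkyne each time.

Shared by the trifluoroacetyl member and the propyl member: the left-hand side is two separate molecules, acetylene and an open-chain azimine, and the right-hand side is one molecule. Acetylene brings C2 and C5, joined by a triple bond. The azimine brings a chain of three nitrogens, N6, N9 and N4, with N6 double-bonded to N9, a formal plus on N9 and a formal minus on N4. On the right, these five atoms make up a five-membered ring, read round as N6, N9, N4, C5, C2. New on the right are two bonds: N6-C2 forms and N4-C5 forms. N6-N9 drops to a single bond, C2-C5 is a double bond in the ring, and both formal charges are gone. The one change between the members is the group on N4: a trifluoroacetyl group in the trifluoroacetyl member, bound through its carbonyl carbon, and a propyl group in the propyl member, bound through its chain end. That group stands directly on an atom whose bonds change, on both sides: on the charged chain end N4 on the left, and on ring atom N4 on the right, between N9 and C5.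

The same structures, optimised at B3LYP-D3(BJ)/def2-SVP, are used for both kinds of energy, and the harmonic frequencies come from that level; only the kind of energy changes; level and medium stay B3LYP-D3(BJ)/def2-SVP and the gas phase; a reaction energy is, for both members, the difference between the separate, relaxed molecules of the two sides, left-hand side subtracted from right-hand side; a difference of 1.0 kcal/mol or less is too close to call; above that, the lower reaction energy is the more negative or less positive one; in the free energies the temperature is 298.15 K and each molecule is an ideal gas at 1 atm; both reactions join two molecules into one; the entropy lost with the free motion of two molecules enters only the free energy, with a plus sign.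

In electronic energy, -64.6 kcal/mol is computed as the reaction energy of the trifluoroacetyl member, -54.6 kcal/mol as that of the propyl member; the trifluoroacetyl member's reaction energy is the lower of the two, by 10.0 kcal/mol.

The trifluoroacetyl member has a reaction energy of -48.2 kcal/mol in free energy, the propyl member one of -39.1 kcal/mol; the trifluoroacetyl member's reaction energy is the lower of the two, by 9.1 kcal/mol.

The difference, the propyl member's reaction energy less the trifluoroacetyl member's, is what a formal exchange would cost or give: the propyl member's reaction forwards together with the trifluoroacetyl member's backwards.

The shifts from electronic energy to free energy are +16.4 kcal/mol (the trifluoroacetyl member) and +15.5 kcal/mol (the propyl member): the difference goes from +10.0 kcal/mol to +9.1 kcal/mol, a change of 0.9 kcal/mol.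

For this class the count runs over 570 pairs, which draw on 377 reactions: one reaction energy shifts by 17.1 kcal/mol and a pair's difference by 0.7 kcal/mol (median sizes); in eight pairs out of ten the difference changes by 1.3 kcal/mol at most; for the 447 pairs that can be ranked in electronic energy, the ranking in free energy is the same in 418, reversed in 1 and too close to call in 28; this pair was itself counted.

For a pair of the class that was not counted, the difference in electronic energy is kept as the estimate in free energy, with 1.3 kcal/mol either way covering eight cases out of ten; in 418 of the 447 ranked pairs the lower member stays the same; one reaction energy alone shifts by 17.1 kcal/mol in the median, at least double the 0.7 kcal/mol of a difference; the 1.3 kcal/mol reflects how the differences scatter, not how accurate the harmonic treatment is.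

The rule, applied to this pair, misses by 0.9 kcal/mol, within the 1.3 kcal/mol allowed; the ranking is the same both times: the trifluoroacetyl member lies lower in electronic energy and in free energy.

How often such an estimate holds was counted on some computed cases of the class; for further cases it may hold less often.

With the geometries unchanged, a better level, ωB97M-V/def2-TZVP, gives electronic reaction energies of -61.0 kcal/mol for the trifluoroacetyl member and -53.4 kcal/mol for the propyl member.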